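`CC[N+:1](=[CH2:9])[O-:8].CC[N:5]=[C:2]=S`

Note to self, on what "the barrier" means for this step. The ring to keep in view has five atoms, N1, C9, N5, C2 and O8, and it closes in `CC[N+:1](=[CH2:9])[O-:8].CC[N:5]=[C:2]=S>>CC[N:1]1[CH2:9][N:5](CC)[C:2](=S)[O:8]1`. As drawn, from left to right, this step is a 1,3-dipolar cycloaddition of a nitrone to an isothiocyanate. This way round at the carbon-nitrogen double bond is one of several ways in which these two partners could add: at either double bond of the isothiocyanate group, and either way round at each; calculation alone does not settle which way such partners take in an experiment.

Reading the drawing: C9-N5 forms and O8-C2 forms, so two new bonds close the ring. C9-N1 drops to a single bond, and N5-C2 drops to a single bond. The carbon-sulfur double bond stays as drawn. The formal charges on N1 and O8 are gone in the product. The saddle point on this path is the exo one.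

Now the open questions. How high is this saddle point? What happens to that height as the kind of energy changes? And from where does one count it, when two partners start apart?

The ground rule for everything below: energies are given in electronic energy at ωB97M-V/def2-TZVP//B3LYP-D3(BJ)/def2-SVP in the gas phase and a barrier is counted from the separated molecules, unless something else is named. The starting value for the step is a barrier that comes to 12.1 kcal/mol above the separated molecules, in electronic energy at ωB97M-V/def2-TZVP//B3LYP-D3(BJ)/def2-SVP in the gas phase.

Now up the ladder of kinds, one rung at a time. The first rung gives a barrier that comes to 13.5 kcal/mol above the separated molecules, in electronic energy with zero-point energy at ωB97M-V/def2-TZVP//B3LYP-D3(BJ)/def2-SVP in the gas phase. The second rung carries a barrier that comes to 12.8 kcal/mol above the separated molecules, in enthalpy at ωB97M-V/def2-TZVP//B3LYP-D3(BJ)/def2-SVP in the gas phase.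

The free energy of activation is the Gibbs energy gap between the saddle point and the starting state at a given temperature and standard state, the quantity that transition-state theory places in the exponent of the rate constant.

The third rung brings a barrier that comes to 27.1 kcal/mol above the separated molecules, in free energy (harmonic, 1 atm) at ωB97M-V/def2-TZVP//B3LYP-D3(BJ)/def2-SVP in the gas phase. A separate treatment of the low modes gives a barrier that comes to 27.2 kcal/mol above the separated molecules, in free energy (low modes after Grimme, 1 atm) at ωB97M-V/def2-TZVP//B3LYP-D3(BJ)/def2-SVP in the gas phase. Switching the standard state, the harmonic treatment gives a barrier that comes to 25.2 kcal/mol above the separated molecules, in free energy (harmonic, 1 M) at ωB97M-V/def2-TZVP//B3LYP-D3(BJ)/def2-SVP in the gas phase. The low-mode treatment at that same standard state gives a barrier that comes to 25.3 kcal/mol above the separated molecules, in free energy (low modes after Grimme, 1 M) at ωB97M-V/def2-TZVP//B3LYP-D3(BJ)/def2-SVP in the gas phase.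

All of that counts from partners infinitely apart. A second count gives the saddle point a barrier that comes to 17.2 kcal/mol above the complex of the two partners, in electronic energy at ωB97M-V/def2-TZVP//B3LYP-D3(BJ)/def2-SVP in the gas phase. The matching count then comes out as a barrier that comes to 21.4 kcal/mol above the complex of the two partners, in free energy (harmonic, 1 atm) at ωB97M-V/def2-TZVP//B3LYP-D3(BJ)/def2-SVP in the gas phase.

How far apart do the two zeros lie? Counted from the complex of the two partners the barrier in electronic energy at B3LYP-D3(BJ)/def2-SVP in the gas phase is 7.8 kcal/mol higher than counted from the separated molecules. The depth of the complex is no sharp number here: in a double-zeta basis close partners borrow each other's basis functions, and that lowers both the complex and the transition state by a few kcal/mol against the separated molecules.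

Where does the step lead? The path ends with a -19.5 kcal/mol reaction energy between the minima at the two ends of the path, in electronic energy at B3LYP-D3(BJ)/def2-SVP in the gas phase. The ring closure comes with a -26.1 kcal/mol reaction energy between the minima at the two ends of the path, in electronic energy at ωB97M-V/def2-TZVP//B3LYP-D3(BJ)/def2-SVP in the gas phase.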